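Let us start where the forecaster started, with nothing but the two drawings on the board. The forecaster thought at once of a cycloaddition between a three-atom unit and an alkene. The drawings themselves are plain enough: partner A is `[CH:7]#[N+:4][O-:9]`, which bears N4, C7 and O9, and partner B is `[CH2:1]=[C:2](C)CC`, which bears C1 and C2. In partner A the atoms run C7, N4, O9 in a chain, with a formal positive charge on N4 and a formal negative one on O9. In partner B the methylene carbon C1 is doubly bonded to C2, and C2 bears a methyl and an ethyl group. In the product, `CC[C@:2]1(C)[CH2:1][CH:7]=[N:4][O:9]1`, C7-C1 forms and O9-C2 forms, so a ring of five atoms closes.

Now the reasoning toward the geometry. The forecaster reasoned that the methylene end of the alkene would be the more nucleophilic and the more open carbon, and that it would pair readily with the carbon end of the three-atom unit. The oxygen was expected to have the harder approach, since it should meet a carbon already flanked by two alkyl groups. From that the forecaster concluded that the carbon-carbon contact should be the shorter of the two at the saddle point and that the carbon-oxygen contact should be the longer.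

On the barrier, the forecaster argued that the two alkyl groups would enrich the alkene and ease the climb somewhat, while they would also resist the approach of oxygen. It reasoned that the electronic effect should mildly outweigh the other. Counting from the complex was expected to add some stabilisation that would have to be overcome on the way up.

On the position of the saddle point, the forecaster reasoned that two sigma bonds would be bought with two pi bonds and that much energy should be released. It expected both new bonds to be still long there, compared with their final lengths.

We turn to the calculation, and we take the geometry before anything else. As for the course of the path, the path has a single stage, and the saddle point carries a single imaginary frequency of 420i cm-1. The optimised saddle point has a C7-C1 distance of 2.22 Å at the transition state. On this carbon-carbon contact, the forecast of 2.20 Å for C7-C1 is 0.02 Å shorter than the calculated value and counts as a hit. For the oxygen end we find an O9-C2 distance of 2.47 Å. The forecast of 2.40 Å for O9-C2 is 0.07 Å shorter than the calculated value and counts as a hit. For scale, the finished ring shows a C7-C1 distance of 1.50 Å at the product end of the path and an O9-C2 distance of 1.47 Å.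

Next we ask how much bonding those contacts already carry. A word on the bookkeeping: bond orders are Wiberg bond orders in the IAO basis and charges are IAO charges, at B3LYP-D3(BJ)/def2-SVP. By that measure, C7-C1 has made 29% of its change in bond order at the transition state, and O9-C2 has made 19% of its change in bond order. Across the pair, on average the two forming bonds stand at 24% of their change in bond order. Where on the path does that leave the saddle point? The blind forecast that the transition state would be early holds: this is an early transition state.

The energies remain. Our convention on the board: the level is ωB97M-V/def2-TZVP//B3LYP-D3(BJ)/def2-SVP in the gas phase and the energies are given in electronic energy, unless something else is named; a barrier is counted from the complex of the two partners. Between the two ends we have a reaction energy in electronic energy between the minima at the two ends of the path at ωB97M-V/def2-TZVP//B3LYP-D3(BJ)/def2-SVP in the gas phase that comes to -48.5 kcal/mol. Before the climb itself, we look at what each partner pays for its shape at the saddle point: the electronic distortion energy of partner B at B3LYP-D3(BJ)/def2-SVP in the gas phase, 4.5 kcal/mol, is smaller than that of partner A, 17.0 kcal/mol. Against that cost stands an electronic interaction energy of -12.1 kcal/mol between the two distorted partners at the transition state at B3LYP-D3(BJ)/def2-SVP in the gas phase. The climb comes out as a 17.1 kcal/mol barrier in electronic energy above the complex of the two partners at ωB97M-V/def2-TZVP//B3LYP-D3(BJ)/def2-SVP in the gas phase. Set beside that number, the blind forecast of 12.0 kcal/mol for the barrier in electronic energy above the complex of the two partners at ωB97M-V/def2-TZVP//B3LYP-D3(BJ)/def2-SVP in the gas phase lies 5.1 kcal/mol under the calculated value.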